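The step is drawn as `CN(C)/[N:2]=[C:3](\C)[C:6](C)=O>>CN(C)/[N+:2]([C:6](C)=O)=[C-:3]\C`. On the left, C3 carries a methyl group, is double-bonded to N2 and holds the acetyl carbon C6, which bears its own methyl group and the carbonyl oxygen. N2 also carries the dimethylamino group.

Which bonds change? C6-N2 forms and C6-C3 breaks, and the acetyl group passes from C3 to N2. On the right, N2 has a positive formal charge and C3 a negative one, and C3 has kept its methyl group and its double bond to N2.

How high is the barrier to this shift? The saddle point and the minima on both sides were optimised at B3LYP-D3(BJ)/def2-SVP, and every other level here is a single point on those geometries. For the energies, what follows is electronic energy at B3LYP-D3(BJ)/def2-SVP in the gas phase wherever nothing else is named, with each barrier counted from the minimum at the reactant end of the path. The calculation finds a barrier of 61.8 kcal/mol in electronic energy above the minimum at the reactant end of the path at B3LYP-D3(BJ)/def2-SVP in the gas phase.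

What do the single points make of the same saddle point? The first one keeps the basis set of the optimisation and yields a barrier of 61.8 kcal/mol in electronic energy above the minimum at the reactant end of the path at B3LYP/def2-SVP//B3LYP-D3(BJ)/def2-SVP in the gas phase. The second has another functional and another basis set, and it yields a barrier of 58.1 kcal/mol in electronic energy above the minimum at the reactant end of the path at ωB97M-V/def2-TZVP//B3LYP-D3(BJ)/def2-SVP in the gas phase.

What separates the two ends of the path? The optimised structures come with a reaction energy in electronic energy between the minima at the two ends of the path at B3LYP-D3(BJ)/def2-SVP in the gas phase that comes to 39.7 kcal/mol. The single point on the basis set of the optimisation yields a reaction energy in electronic energy between the minima at the two ends of the path at B3LYP/def2-SVP//B3LYP-D3(BJ)/def2-SVP in the gas phase that comes to 40.5 kcal/mol. The single point with the other functional and basis set yields a reaction energy in electronic energy between the minima at the two ends of the path at ωB97M-V/def2-TZVP//B3LYP-D3(BJ)/def2-SVP in the gas phase that comes to 35.1 kcal/mol.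

What does the dispersion term do to the barrier? At B3LYP-D3(BJ)/def2-SVP, in electronic energy, the D3(BJ) dispersion term moves the barrier, counted from the minimum at the reactant end of the path, by 0.1 kcal/mol, which counts as about the same.

And how far apart do the barriers of the optimisation level and of the second single point lie? Set against B3LYP-D3(BJ)/def2-SVP, ωB97M-V/def2-TZVP//B3LYP-D3(BJ)/def2-SVP lowers the barrier, counted from the minimum at the reactant end of the path, by 3.8 kcal/mol, both in electronic energy in the gas phase.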